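`NC(=O)[CH2:8][C@@H:1]1O[CH2:4]1`

A primary amide group sits on C8, and an epoxide ring begins at C1, the carbon next to it, in `NC(=O)[CH2:8][C@@H:1]1O[CH2:4]1>>NC(=O)/[CH:8]=[CH:1]/O[CH3:4]`. Sorted by what happens to the bonds, this step stands with steps that start from one molecule, from two public data sets, recomputed alike, in which likewise a carbon-hydrogen bond forms, a carbon-carbon bond breaks, a carbon-hydrogen bond breaks and a carbon-carbon single bond becomes a double bond. In the steps of one class the same bonds change and the same ones share an atom; the members have at most 10 non-hydrogen atoms. The starting molecule is an epoxide with an acetamide arm on one ring carbon. C8 is a methylene carbon between the amide carbonyl carbon and the ring, and H8 is one of its two hydrogens. The ring has three members: C1, C4 and one oxygen. C1 bears one hydrogen and the acetamide arm, while C4 is the methylene end of the ring and bears two hydrogens. The hydrogen that travels starts on the carbon next to the amide carbonyl and ends on the far ring carbon. C1-C4 breaks, and this opens the ring. C8-H8 breaks and C4-H8 forms in the same step, with H8 passing from C8 to C4. At the saddle point, C1, C4, H8 and C8 form a ring of four atoms. C8-C1 rises to a double bond in the product, `[CH3:4]O/[CH:1]=[CH:8]/C(N)=O`, an open chain in which the amide group on C8 and the oxygen on C1 stand trans across that double bond. C8 and C1 now bear one hydrogen each, and C4, with three hydrogens, is the methyl carbon of a methoxy group on C1. The geometries come from B3LYP-D3(BJ)/def2-SVP; the barriers, electronic energies in the gas phase, count from the minimum at the reactant end of the path. This step's barrier reads 87.0 kcal/mol at B3LYP/def2-SVP and 86.8 kcal/mol at B3LYP-D3(BJ)/def2-SVP, a move by -0.2 kcal/mol. The 309 steps of its class computed alike show -0.2 kcal/mol in the median for that change, eight of ten between -0.6 kcal/mol and +0.3 kcal/mol: this step lies inside that span. In the median the class hardly moves, by -0.2 kcal/mol: what matters is the allowance; for a next step of this class computed alike, add the class's median to its barrier at B3LYP/def2-SVP and allow 0.5 kcal/mol either way for the barrier at B3LYP-D3(BJ)/def2-SVP: it held in eight of ten or more of these steps. Taken as it is, this step's barrier at B3LYP/def2-SVP misses the one at B3LYP-D3(BJ)/def2-SVP by 0.2 kcal/mol; the class's median added gives a sum of 86.8 kcal/mol, 0.0 kcal/mol away: within the allowance. This step is one of the 309 steps counted.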